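`CN(C)/[CH:2]=[CH:3]/[CH:8]=[CH2:7].C/[CH:1]=[CH:6]/[N+](=O)[O-]`

Two bonds have to be made: C7-C1 forms and C2-C6 forms. Nothing is broken outright, but the drawn structures show four further changes. C7-C8 drops to a single bond, C3-C2 drops to a single bond, and C1-C6 drops to a single bond, while C8-C3 rises to a double bond. The partners are the diene `[CH2:7]=[CH:8]/[CH:3]=[CH:2]/N(C)C`, which carries a dimethylamino group on C2, and the alkene `C/[CH:1]=[CH:6]/[N+](=O)[O-]`, which carries a nitro group on C6 and a methyl group on C1. The product `C[C@H]1CC=C[C@H](N(C)C)[C@@H]1[N+](=O)[O-]` is a cyclohexene. At the saddle point the reacting atoms form a ring of six atoms, and its shape is endo.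

What has to be fixed before any height can be quoted? The convention comes first: barriers are counted from the separated molecules; unless something else is named they are given in electronic energy, in the gas phase, at B3LYP-D3(BJ)/def2-SVP. The geometries of the saddle point and of the minima on both sides were optimised at B3LYP-D3(BJ)/def2-SVP, and every other level here is a single point on those geometries.

How high is the barrier at the geometry's own level? The calculation finds a barrier of 0.1 kcal/mol in electronic energy above the separated molecules at B3LYP-D3(BJ)/def2-SVP in the gas phase. And what lies on the far side? The product side comes with a reaction energy of -35.0 kcal/mol in electronic energy between the separate, relaxed molecules of the two sides at B3LYP-D3(BJ)/def2-SVP in the gas phase.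

How does this number look at a level whose name differs only by the missing correction term? On the same geometries there is a barrier of 12.1 kcal/mol in electronic energy above the separated molecules at B3LYP/def2-SVP//B3LYP-D3(BJ)/def2-SVP in the gas phase. As for the shift, set against B3LYP-D3(BJ)/def2-SVP, B3LYP/def2-SVP//B3LYP-D3(BJ)/def2-SVP raises the barrier, counted from the separated molecules, by 12.0 kcal/mol, both in electronic energy in the gas phase. The matching energy of the step is a reaction energy of -23.2 kcal/mol in electronic energy between the separate, relaxed molecules of the two sides at B3LYP/def2-SVP//B3LYP-D3(BJ)/def2-SVP in the gas phase.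

What does the other basis set give under the original name? On those geometries the result is a barrier of 5.1 kcal/mol in electronic energy above the separated molecules at B3LYP-D3(BJ)/def2-TZVP//B3LYP-D3(BJ)/def2-SVP in the gas phase. Here set against B3LYP-D3(BJ)/def2-SVP, B3LYP-D3(BJ)/def2-TZVP//B3LYP-D3(BJ)/def2-SVP raises the barrier, counted from the separated molecules, by 4.9 kcal/mol, both in electronic energy in the gas phase.

Which values come from the remaining levels? Computed next is a barrier of 4.0 kcal/mol in electronic energy above the separated molecules at PBE0-D3(BJ)/def2-TZVP//B3LYP-D3(BJ)/def2-SVP in the gas phase, and set against B3LYP-D3(BJ)/def2-SVP, PBE0-D3(BJ)/def2-TZVP//B3LYP-D3(BJ)/def2-SVP raises the barrier, counted from the separated molecules, by 3.8 kcal/mol, both in electronic energy in the gas phase. Then there is a barrier of 4.7 kcal/mol in electronic energy above the separated molecules at ωB97X-D/def2-SVP//B3LYP-D3(BJ)/def2-SVP in the gas phase, and set against B3LYP-D3(BJ)/def2-SVP, ωB97X-D/def2-SVP//B3LYP-D3(BJ)/def2-SVP raises the barrier, counted from the separated molecules, by 4.6 kcal/mol, both in electronic energy in the gas phase. One level is still to be asked, and it yields a barrier of 7.1 kcal/mol in electronic energy above the separated molecules at M06-2X/def2-TZVP//B3LYP-D3(BJ)/def2-SVP in the gas phase. For this level, set against B3LYP-D3(BJ)/def2-SVP, M06-2X/def2-TZVP//B3LYP-D3(BJ)/def2-SVP raises the barrier, counted from the separated molecules, by 7.0 kcal/mol, both in electronic energy in the gas phase.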